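`Br/[CH:9]=[CH:2]/[CH:6]=[CH2:5].O=C(C(F)(F)F)[CH:1]=[CH2:7]`

Student: My notes quote several different barriers for this one cycloaddition; which of them is the barrier?

Tutor: Begin with the bonds. C5-C7 forms and C9-C1 forms. C5-C6, C2-C9 and C7-C1 each drop to a single bond, and C6-C2 rises to a double bond. The diene `[CH2:5]=[CH:6]/[CH:2]=[CH:9]/Br` carries bromine on C9. The other partner, `[CH2:7]=[CH:1]C(=O)C(F)(F)F`, carries its trifluoroacetyl group on C1. The product `O=C([C@H]1CCC=C[C@H]1Br)C(F)(F)F` is a cyclohexene. At the saddle point the reacting atoms form a ring of six, endo, with the diene s-cis. There is one saddle point, then. How high does it stand, in which kind of energy, and counted from where?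

A convention comes before any number: what follows is electronic energy at ωB97M-V/def2-TZVP on geometries from B3LYP-D3(BJ)/def2-SVP in the gas phase wherever nothing else is named, with each barrier counted from the separated molecules. Under that convention the calculation gives a 12.9 kcal/mol barrier in electronic energy above the separated molecules at ωB97M-V/def2-TZVP//B3LYP-D3(BJ)/def2-SVP in the gas phase.

Now change the kind of energy and keep the zero. With the vibrations at rest included, the same climb is a 14.9 kcal/mol barrier in electronic energy with zero-point energy above the separated molecules at ωB97M-V/def2-TZVP//B3LYP-D3(BJ)/def2-SVP in the gas phase. The thermal terms turn it into a 13.9 kcal/mol barrier in enthalpy above the separated molecules at ωB97M-V/def2-TZVP//B3LYP-D3(BJ)/def2-SVP in the gas phase. The next kind is free energy, where the computed value is a 29.0 kcal/mol barrier in free energy (harmonic, 1 atm) above the separated molecules at ωB97M-V/def2-TZVP//B3LYP-D3(BJ)/def2-SVP in the gas phase. Treating the soft vibrations differently yields a 29.6 kcal/mol barrier in free energy (low modes after Grimme, 1 atm) above the separated molecules at ωB97M-V/def2-TZVP//B3LYP-D3(BJ)/def2-SVP in the gas phase.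

A free energy also needs a reference concentration. For dissolved species the standard state is a concentration of one mole per litre, whereas for a gas it is a pressure of one atmosphere. With that reference and harmonic modes the result is a 27.1 kcal/mol barrier in free energy (harmonic, 1 M) above the separated molecules at ωB97M-V/def2-TZVP//B3LYP-D3(BJ)/def2-SVP in the gas phase.

Now the starting point of the count. From where else can the climb be counted? With the other starting point we have a 14.4 kcal/mol barrier in electronic energy above the complex of the two partners at ωB97M-V/def2-TZVP//B3LYP-D3(BJ)/def2-SVP in the gas phase. In free energy the matching number is an 18.3 kcal/mol barrier in free energy (harmonic, 1 M) above the complex of the two partners at ωB97M-V/def2-TZVP//B3LYP-D3(BJ)/def2-SVP in the gas phase.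

How far apart do the two zeros lie at the level of the geometries? There, counted from the complex of the two partners the barrier in electronic energy at B3LYP-D3(BJ)/def2-SVP in the gas phase is 4.2 kcal/mol higher than counted from the separated molecules. Keep basis-set superposition in mind: with a double-zeta basis, partners that sit close use each other's basis functions, so the complex and the saddle point both come out a few kcal/mol too low relative to the separated molecules.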